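`CC(=O)O[C:3]1=[C:5](C)[CH2:4][O:2][C:6](=O)[CH2:7]1>>CC(=O)O[C:3]([C:5](C)=[CH2:4])=[CH2:7].O=[C:6]=[O:2]`

`C[C:5]1=[C:3](c2ccc(F)cc2)[CH2:7][C:6](=O)[O:2][CH2:4]1>>C[C:5]([C:3](c1ccc(F)cc1)=[CH2:7])=[CH2:4].O=[C:6]=[O:2]`

Each of the two reactions drawn here, read from left to right, is a retro-hetero-Diels-Alder loss of carbon dioxide from a 3,6-dihydro-2-pyranone to a diene.

The single change between the two structures is the group on C3: the acetoxy member carries an acetoxy group there, attached through its single-bonded oxygen, and the 4-fluorophenyl member carries a benzene ring with fluorine para to the point of attachment. The rest of the drawing is the same in both. Each reactant is a six-membered cyclic ester whose ring runs C3, C5, C4, O2, C6, C7 and back to C3. C6 is the carbonyl carbon, O2 is the ring oxygen of the ester, C4 and C7 are methylene carbons, and C3 and C5 share the ring's carbon-carbon double bond, with a methyl group on C5. In both reactions C7-C6 breaks and C4-O2 breaks. C7-C3 rises to a double bond, C5-C4 rises to a double bond, O2-C6 rises to a double bond, and C3-C5 drops to a single bond. C3 is an end of neither breaking bond: the changed group sits on the atom next to C7, and C7 is the atom that parts from C6. The products are carbon dioxide, built from C6, O2 and the carbonyl oxygen, and an open-chain diene running C7, C3, C5, C4, with the methyl group on C5 and the changed group on C3.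

At 1.0 kcal/mol or less a gap counts as too close to call; one set of geometries, from B3LYP-D3(BJ)/def2-SVP, serves both levels; the barriers are told in electronic energy, in the gas phase; either member's barrier starts from the reactant at its lowest located minimum. For the acetoxy member the barrier at B3LYP-D3(BJ)/def2-SVP is 39.4 kcal/mol, for the 4-fluorophenyl member it is 37.7 kcal/mol: the 4-fluorophenyl member has the lower one, by 1.7 kcal/mol. The acetoxy member comes to a barrier of 36.3 kcal/mol at B3LYP-D3(BJ)/def2-TZVP, the 4-fluorophenyl member to one of 34.9 kcal/mol; the gap is 1.4 kcal/mol, and the lower barrier is the 4-fluorophenyl member's. Set against B3LYP-D3(BJ)/def2-SVP, B3LYP-D3(BJ)/def2-TZVP moves the acetoxy member's barrier by -3.1 kcal/mol and the 4-fluorophenyl member's by -2.8 kcal/mol; the gap between the two, counted as the 4-fluorophenyl member's barrier less the acetoxy member's, changes from -1.7 kcal/mol to -1.4 kcal/mol, by 0.3 kcal/mol. Taking the counted pairs of the class together, 387 pairs of 306 reactions, 3.0 kcal/mol is the median size of a barrier's move and 0.4 kcal/mol that of a gap's; eight of ten gaps move by 0.8 kcal/mol or less; where the gap is called at B3LYP-D3(BJ)/def2-SVP, in 267 pairs, the order holds at B3LYP-D3(BJ)/def2-TZVP in 244, turns in none and is too close to call in 23; this pair is one of those counted. As for a further pair of this class, the gap at B3LYP-D3(BJ)/def2-SVP carries over to B3LYP-D3(BJ)/def2-TZVP as it is, within 0.8 kcal/mol in eight cases of ten; the barriers themselves move at least twice as far: 3.0 kcal/mol in the median against 0.4 kcal/mol; none of these numbers says how accurate either level is. For this pair the gap's move is 0.3 kcal/mol: within the 0.8 kcal/mol of eight in ten; the 4-fluorophenyl member has the lower barrier at B3LYP-D3(BJ)/def2-SVP and at B3LYP-D3(BJ)/def2-TZVP alike: the order holds.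

How often such an estimate holds was counted on some computed cases of the class; for further cases it may hold less often.

B3LYP-D3(BJ)/def2-TZVP puts the barriers too low: on the same geometries ωB97M-V/def2-TZVP gives 44.5 kcal/mol for the acetoxy member and 43.8 kcal/mol for the 4-fluorophenyl member.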